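Look at the groups around the reacting atoms in `[c:2]1c(ccc(c1OC[CH:8]=[CH2:9])OC)[C@H](C=C)C1=C[C@@](O)(CC(=O)C)C(OC)=CC1=O>>C(C(C)=O)[C@@]1(C=C(C(=O)C=C1OC)[C@H](c1[c:2]2[CH2:9][CH:8]COc2c(OC)cc1)C=C)O`. What flanks C2, the ring carbon that carries the radical? On one side stands the ring carbon with the allyloxy group, on the other the ring carbon with the side chain that bears a vinyl group. C9 is the terminal methylene of the allyl group, and C8 is its neighbour. Which bonds change? C9-C2 forms and C9-C8 falls to a single bond. In the product the radical sits on C8. This is a six-membered ring closure by an aryl radical on an allyl group.

What would you expect from these structures alone? The forecaster reasoned that an aryl radical was very reactive and that the new carbon-carbon bond would release much energy, so the barrier should be small. It argued that the short tether would make the approach to C9 difficult, and it expected that to add to the barrier. The forecaster assumed that freezing the allyl rotors would add to the free energy barrier too. The forecaster expected an early transition state with a long forming bond. It thought the tether might pull that bond slightly shorter.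

Now turn to the calculation. Both energies and geometries are those of a neural network potential, OrbMol v2. The zero is the path's first minimum, in gas-phase free energy (Grimme's treatment of low modes, 1 atm and 298 K).

How long is the forming bond at the transition state? There you find C9-C2 of length 2.30 Å at the saddle. The forecast of 2.32 Å for C9-C2 ended up 0.02 Å too long.

And the alkene bond? Set the three pictures side by side: C9-C8 at 1.32 Å at the path's reactant end, C9-C8 at 1.35 Å in the transition structure and C9-C8 at 1.49 Å at the product end. The new ring in the product has a C9-C2 distance of 1.51 Å at the product end of the path.

How large is the barrier? The calculation returns a 7.9 kcal/mol barrier. The blind guess of 9.0 kcal/mol for the barrier proved 1.1 kcal/mol too high. The path started from a single initial conformer.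

And the energy balance of the step? Here you have a -32.9 kcal/mol reaction energy from the first minimum to the last. The potential approximates ωB97M-V/def2-TZVPD.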